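`CC[N+:1](=[CH2:9])[O-:7].C[C:5](C)=[N:2]C(F)(F)F`

An ethyl group sits on N1 of the nitrone, which also carries the methylene end C9 and the oxygen O7; two methyl groups sit on C5 of the imine, and a trifluoromethyl group sits on its nitrogen N2. With its atoms labelled, the step is `CC[N+:1](=[CH2:9])[O-:7].C[C:5](C)=[N:2]C(F)(F)F>>CC[N:1]1[CH2:9][C:5](C)(C)[N:2](C(F)(F)F)[O:7]1`. The step drawn here, read from left to right, is a 1,3-dipolar cycloaddition of a nitrone to an imine. This way round is one of two ways in which these two partners could add; calculation alone does not settle which way such partners take in an experiment. The nitrone is a neutral molecule with formal charges, plus on N1 and minus on O7, and a double bond from N1 to C9. The imine has its double bond between C5 and N2. Two bonds form: C9-C5 links the methylene end of the nitrone to the imine carbon, and O7-N2 links the nitrone oxygen to the imine nitrogen. C9-N1 drops to a single bond, and C5-N2 drops to a single bond. The product has a new five-membered ring of N1, C9, C5, N2 and O7, with both formal charges gone: C5 now bears C9, N2 and its two methyl groups, and N2 bears C5, O7 and the trifluoromethyl group. The two barriers are taken from the separated molecules; one level serves throughout, B3LYP-D3(BJ)/def2-SVP in the gas phase, for geometries and harmonic frequencies too; in this class two molecules meet at the saddle point. Zero-point energy is what a molecule's vibrations keep at absolute zero; a barrier takes in its change from starting point to saddle point. +1.9 kcal/mol: that is the correction of this step, whose barrier is 15.3 kcal/mol in electronic energy and 17.2 kcal/mol with zero-point energy. Among 65 steps of this class the correction runs from +1.6 kcal/mol to +2.2 kcal/mol in four cases of five, with +2.0 kcal/mol as its median; the step told here lies inside that range. The electronic barrier of a further step, raised by 2.0 kcal/mol, estimates the barrier with zero-point energy; the margin, 0.4 kcal/mol, was enough for at least four in five counted steps. On this step the rule predicts 17.3 kcal/mol, the calculation finds 17.2 kcal/mol, 0.1 kcal/mol away, inside the margin.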